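`CS[C:4](=[S:3])[O:8][C@H:7]1CCC[CH2:6]1`

C7 is a ring carbon bearing one hydrogen and the oxygen O8, and O8 leads on to C4, which carries a methylthio group and a double bond to the sulfur S3. Next to C7 in the ring stands C6, a methylene carbon, and one of its two hydrogens is H6. The carbon ring holds five atoms. The reaction as drawn is `CS[C:4](=[S:3])[O:8][C@H:7]1CCC[CH2:6]1>>CS[C:4]([SH:3])=[O:8].C1C[CH:7]=[CH:6]C1`. The step drawn here, read from left to right, is a Chugaev elimination. The left side is a single molecule, a cyclopentyl ester with its thiocarbonyl group at C4. The right side has two molecules: cyclopentene, and a small carbonyl compound centred on C4 that bears a thiol group. H6 passes from C6 to S3: H6-S3 is the one new bond, while H6-C6 breaks. C7-O8 breaks too, and this parts the carbon ring from the oxygen. C6-C7 rises to a double bond, the alkene of cyclopentene. O8-C4 rises to a double bond, the new carbonyl group, and C4-S3 drops to a single bond. In the transition state the atoms S3, C4, O8, C7, C6 and H6 form a ring of six. The geometries come from B3LYP-D3(BJ)/def2-SVP and stay the same at both levels; all energies are electronic energies in the gas phase; a reaction energy is the difference between the separate, relaxed molecules of the two sides. At B3LYP-D3(BJ)/def2-SVP this step's reaction energy is 12.9 kcal/mol; at ωB97M-V/def2-TZVP it is 10.2 kcal/mol: the reaction energy shifts by -2.7 kcal/mol. Among the 148 steps counted for this class, the shift has a median of -2.2 kcal/mol, eight of ten from -3.2 kcal/mol to -0.7 kcal/mol; among those counted, this step lies inside that span. With a further step of this class in hand, the reaction energy at ωB97M-V/def2-TZVP is estimated as the one at B3LYP-D3(BJ)/def2-SVP less 2.2 kcal/mol, give or take 1.5 kcal/mol (how far the span above reaches from its median); the margin tells how well the one level can stand in for the other in this class, not how accurate either is. Worked on this step, 12.9 kcal/mol less 2.2 kcal/mol makes 10.7 kcal/mol, against 10.2 kcal/mol at ωB97M-V/def2-TZVP, 0.5 kcal/mol away, inside the margin.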